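`[CH:6]#[N+:5][S-:4].c1ccc([C:2](c2ncco2)=[O:8])cc1`

C6-O8 and S4-C2 have to form in `[CH:6]#[N+:5][S-:4].c1ccc([C:2](c2ncco2)=[O:8])cc1>>c1ccc([C@@:2]2(c3ncco3)[S:4][N:5]=[CH:6][O:8]2)cc1`. Nothing is drawn as breaking outright: C6-N5 is drawn triple on the left and double on the right, and O8-C2 drops to a single bond. The step drawn here, read from left to right, is a 1,3-dipolar cycloaddition of a nitrile sulfide to a carbonyl group. Partner A is `[CH:6]#[N+:5][S-:4]`, which bears S4, N5 and C6, and partner B is `[O:8]=[C:2](c1ccccc1)c1ncco1`, which bears C2 and O8.

Reading the drawing, for later me. In partner A, S4 is drawn with the minus sign, N5 with the plus sign, and C6 carries one hydrogen. In partner B, C2 is the carbonyl carbon and bears two rings. One is a phenyl ring. The other is a five-membered ring with one nitrogen and one oxygen, attached through the carbon between them. The drawn product holds a new five-membered ring made of sulfur, nitrogen, carbon, oxygen and carbon. In it S4 is joined to C2, C6 is joined to O8, and N5 stays between S4 and C6.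

Bookkeeping before going on: the bond orders are of Wiberg's kind, in the IAO basis and the charges are IAO charges, at B3LYP-D3(BJ)/def2-SVP. That leaves five things open. Does the path pass through an intermediate? How far have the new bonds come at the saddle point? Which partner gives electrons? What does the bending cost? How high is the barrier?

On the intermediate, the path runs in one stage. The saddle point has C6-O8 at 1.86 Å and S4-C2 at 2.86 Å at the transition state. For comparison, the closed ring has a C6-O8 distance of 1.36 Å at the product end of the path and an S4-C2 distance of 1.92 Å.

Now the progress of each new bond. C6-O8 has made 36% of its change in bond order at the transition state, and S4-C2 has made 25% of its change in bond order. On average the two forming bonds stand at 30% of their change in bond order, and this is an early transition state. The triple bond of partner A and the carbonyl double bond of partner B stand at a C6-N5 bond order of 2.24 at the transition state and an O8-C2 bond order of 1.45.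

Next, the direction of electron flow. Partner A has given up 0.07 e of charge at the transition state, and partner B has taken up 0.07 e of charge at the transition state. On the orbital side, the gap from the HOMO of partner B to the LUMO of partner A at B3LYP-D3(BJ)/def2-SVP, 6.5 eV, is larger than the gap from the HOMO of partner A to the LUMO of partner B at B3LYP-D3(BJ)/def2-SVP, 3.9 eV.

Energies from here on: energies are given in electronic energy at ωB97M-V/def2-TZVP//B3LYP-D3(BJ)/def2-SVP in the gas phase, unless something else is named, and a barrier is counted from the complex of the two partners. What does it take to bend each partner into its saddle-point shape? The electronic distortion energy of partner A at B3LYP-D3(BJ)/def2-SVP in the gas phase, 15.9 kcal/mol, is larger than that of partner B, 3.5 kcal/mol. Against that cost stands an electronic interaction energy of -17.4 kcal/mol between the two distorted partners at the transition state at B3LYP-D3(BJ)/def2-SVP in the gas phase.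

Then the height of the step itself. The calculation gives a barrier in electronic energy above the complex of the two partners at ωB97M-V/def2-TZVP//B3LYP-D3(BJ)/def2-SVP in the gas phase that comes to 14.4 kcal/mol. And where does the step end? The path closes with a -28.9 kcal/mol reaction energy in electronic energy between the minima at the two ends of the path at ωB97M-V/def2-TZVP//B3LYP-D3(BJ)/def2-SVP in the gas phase.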